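Student: How high is the barrier when water adds across this small nitrogen chain, and how does the number depend on the level that is named beside it?

Tutor: Start from the structures as drawn. In `[H]/[N:6]=[NH+:9]/[CH-:4]N` the carbon C4 carries a formal negative charge, one hydrogen and an amino group, and it is bonded to N9, which carries the formal positive charge and a hydrogen of its own. N9 is doubly bonded to N6, the end of the chain, which holds one hydrogen. The partner is water, `[OH2:7]`, with O7 and its hydrogen H7. The product is `N[CH2:4][NH:9][NH:6][OH:7]`, an open chain. Reading one side against the other, O7-H7 breaks, C4-H7 forms, and N6-O7 forms. The water molecule is split, then: its hydrogen goes to the carbon end, its hydroxyl group to the nitrogen end, with N9 between the two.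

What is open from the drawing alone? How high is the saddle point of this step, and what does each of the other levels say on the same set of optimised structures?

An energy needs its convention: the level is B3LYP-D3(BJ)/def2-SVP in the gas phase and the energies are given in electronic energy, unless something else is named; a barrier is counted from the separated molecules. The geometries were found at that level, and the other levels are single points on them. For this saddle point the calculation finds a 40.2 kcal/mol barrier in electronic energy above the separated molecules at B3LYP-D3(BJ)/def2-SVP in the gas phase. With the dispersion term left out of the name, the single points yield a 42.8 kcal/mol barrier in electronic energy above the separated molecules at B3LYP/def2-SVP//B3LYP-D3(BJ)/def2-SVP in the gas phase. The third level has a 53.0 kcal/mol barrier in electronic energy above the separated molecules at M06-2X/def2-TZVP//B3LYP-D3(BJ)/def2-SVP in the gas phase.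

Now the shifts against the geometry's own level, in the same order. Going from B3LYP-D3(BJ)/def2-SVP to B3LYP/def2-SVP//B3LYP-D3(BJ)/def2-SVP, in electronic energy in the gas phase, raises the barrier, counted from the separated molecules, by 2.6 kcal/mol. Going from B3LYP-D3(BJ)/def2-SVP to M06-2X/def2-TZVP//B3LYP-D3(BJ)/def2-SVP, in electronic energy in the gas phase, raises the barrier, counted from the separated molecules, by 12.8 kcal/mol.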